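`C[N+:6](C)([CH2:5][C:8](C(F)(F)C(F)(F)F)=[CH2:1])[O-:2]`

Notes to self. At the nitrogen end, N6 carries two methyl groups, the oxygen O2 and the methylene carbon C5; N6 bears a formal plus charge and O2 a formal minus charge. C5 is bonded to C8. C8 holds a double bond to the methylene carbon C1 and a pentafluoroethyl group, with two fluorines on the carbon bonded to C8 and three on the outer carbon. The step as drawn: `C[N+:6](C)([CH2:5][C:8](C(F)(F)C(F)(F)F)=[CH2:1])[O-:2]>>C[N:6](C)[O:2][CH2:1][C:8](C(F)(F)C(F)(F)F)=[CH2:5]`. As drawn, from left to right, this step is a [2,3]-Meisenheimer rearrangement of an allylic amine oxide.

Left side: one molecule, neutral overall, with its two formal charges on neighbouring atoms. Right side: one molecule with no formal charges, in which O2 links N6 and C1. C1-O2 forms, joining the oxygen to the methylene end of the drawn double bond. C5-N6 breaks, and N6 is left with three single bonds: two to methyl carbons and one to O2. C8-C5 rises to a double bond, and C5 is now the terminal methylene carbon of the product. C1-C8 drops to a single bond, and C1 is now a methylene carbon between O2 and C8.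

The energies are electronic, in the gas phase; both levels are run on one set of geometries, from B3LYP-D3(BJ)/def2-SVP; reaction energies are differences between the reactant and the product, each at its lowest located minimum. This step's reaction energy reads -15.0 kcal/mol at B3LYP-D3(BJ)/def2-SVP and -11.2 kcal/mol at B3LYP-D3(BJ)/def2-TZVP; the shift is +3.8 kcal/mol. In this class, with 91 steps counted, the median shift is +3.5 kcal/mol and eight of ten fall between +2.6 kcal/mol and +4.5 kcal/mol; this step is among those counted and lies inside that span. On a further step of the class, the estimate of the reaction energy at B3LYP-D3(BJ)/def2-TZVP is the value at B3LYP-D3(BJ)/def2-SVP plus 3.5 kcal/mol, give or take 1.0 kcal/mol (how far that span reaches from its median); it is the shift's spread that the margin measures: how near either level comes to the true value is another matter. For this step the rule yields -15.0 kcal/mol plus 3.5 kcal/mol, that is -11.5 kcal/mol, where B3LYP-D3(BJ)/def2-TZVP gives -11.2 kcal/mol; the difference, 0.3 kcal/mol, is inside the margin; taken over unchanged, the value at B3LYP-D3(BJ)/def2-SVP would lie 3.8 kcal/mol from the one at B3LYP-D3(BJ)/def2-TZVP.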